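`C[C@@H:8]1[CH:2]=[C:1](c2ccc(C#N)cc2)[CH2:4][N:5]=[N:3]1`

Which groups sit at the reacting atoms of this ring, and which bonds are gone and which are new once it has given up its nitrogens?

A methyl group and one hydrogen sit on C8, next to N3, and a para-cyanophenyl group sits on C1, next to C4, in the reaction as drawn: `C[C@@H:8]1[CH:2]=[C:1](c2ccc(C#N)cc2)[CH2:4][N:5]=[N:3]1>>C/[CH:8]=[CH:2]/[C:1](c1ccc(C#N)cc1)=[CH2:4].[N:5]#[N:3]`. The step drawn here, read from left to right, is a retro-Diels-Alder loss of dinitrogen from a 3,6-dihydropyridazine to a diene.

Let us take the left side. It holds one molecule, built on a six-membered ring of four carbons and two adjacent nitrogens. Within that ring the two nitrogens share a double bond, and the carbons hold one double bond of their own, between C2 and C1. C2 carries one hydrogen, and C4 is a methylene carbon bonded to N5. N3 is bonded to C8. C8-N3 and C4-N5 are the two bonds that break.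

The right side holds two molecules. One is dinitrogen, made of N5 and N3 alone, and N5-N3 rises to a triple bond. The other is an open diene whose four diene carbons run in the row C8, C2, C1, C4. C8-C2 rises to a double bond, drawn trans, with the methyl group and C1 on opposite sides. C2-C1 drops to a single bond. C1-C4 rises to a double bond at the terminus of the diene. The stereocentre drawn at C8 is gone on the product side.

Each reaction energy is taken between the separate, relaxed molecules of the two sides; the two levels differ in how the energy is computed, not in the structures: the geometries are those of B3LYP-D3(BJ)/def2-SVP; the comparison is of electronic energies in the gas phase. At B3LYP-D3(BJ)/def2-SVP this step's reaction energy is -30.5 kcal/mol; at B3LYP-D3(BJ)/def2-TZVP it is -36.7 kcal/mol; the shift is -6.2 kcal/mol. Among the 345 steps counted for this class, the shift has a median of -6.1 kcal/mol, eight of ten from -6.6 kcal/mol to -5.5 kcal/mol; this step, one of those counted, lies inside that span. With a further step of this class in hand, the class's rule gives that step's reaction energy at B3LYP-D3(BJ)/def2-TZVP as the one at B3LYP-D3(BJ)/def2-SVP less 6.1 kcal/mol; 0.6 kcal/mol is the margin, as far as that span reaches from the median; that margin is on the change of level alone. Worked on this step, -30.5 kcal/mol less 6.1 kcal/mol makes -36.6 kcal/mol; the calculation at B3LYP-D3(BJ)/def2-TZVP has -36.7 kcal/mol; the difference, 0.1 kcal/mol, is inside the margin.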